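Which bonds have to be made, which have to give way, and between which labelled atoms? Read them off the reaction as drawn: `[N-:8]=[N+:7]=[O:6].CC(=O)O[C:1]1=[CH:9]CCC1>>CC(=O)O[C@:1]12CCC[C@H:9]1[N:8]=[N:7][O:6]2`. As drawn, from left to right, this step is a 1,3-dipolar cycloaddition of nitrous oxide to an alkene.

Take the two molecules in turn. One is nitrous oxide, `[N-:8]=[N+:7]=[O:6]`, an open chain of three atoms: N8 at one end with a formal negative charge, N7 in the middle with a formal positive charge, O6 at the other end, and each link drawn as a double bond. The other is `CC(=O)O[C:1]1=[CH:9]CCC1`, a carbocycle with one double bond in the ring, between C1 and C9, and three methylene groups completing the ring. What sits at the two alkene carbons? C1 carries the acetoxy group through its ester oxygen and has no hydrogen; C9 carries one hydrogen.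

Now the bonds. Two bonds form: O6-C1 and N8-C9. The oxygen end of the chain joins the carbon with the acetoxy group, and the nitrogen end joins the carbon with the hydrogen. No bond breaks. O6-N7 drops to a single bond, and C1-C9 drops to a single bond. And N8-N7? You find it drawn as a double bond on both sides of the arrow. At the saddle point the reacting atoms O6, N7, N8, C9 and C1 form a ring of five atoms.

What is new in the product, `CC(=O)O[C@:1]12CCC[C@H:9]1[N:8]=[N:7][O:6]2`? A ring through O6, N7, N8, C9 and C1, fused to the carbocycle along C1-C9. C1 now bears the acetoxy group and O6, C9 bears its hydrogen and N8, and the drawing marks both carbons as stereocentres.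

Counted from the separated molecules; in this class two molecules meet at the saddle point; all at B3LYP-D3(BJ)/def2-SVP in the gas phase, the geometries and harmonic frequencies too. Zero-point energy is what a molecule's vibrations keep at absolute zero; a barrier takes in its change from starting point to saddle point. 20.4 kcal/mol in electronic energy, 21.2 kcal/mol with zero-point energy: a correction of +0.8 kcal/mol. 76 reactions counted for the class: a median correction of +0.8 kcal/mol, four in five between +0.5 kcal/mol and +1.1 kcal/mol. Adding 0.8 kcal/mol to the electronic barrier of each of these reactions gave the one with zero-point energy to within 0.3 kcal/mol in at least four cases in five: the margin to keep. 20.4 kcal/mol plus 0.8 kcal/mol makes 21.2 kcal/mol; computed: 21.2 kcal/mol; the gap, 0.0 kcal/mol, lies inside the margin.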